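Two bonds have to be made in `C1C[C:7](=[CH2:2])[C:5]1=[CH2:6].CCOC(=O)[C:4]#[C:1]C(F)(F)F>>CCOC(=O)[C:4]1=[C:1](C(F)(F)F)[CH2:2][C:7]2=[C:5](CC2)[CH2:6]1`: C6-C4 and C2-C1. No bond has to break outright; the drawn bonds next to the new ones change. C5-C7 rises to a double bond, C6-C5 drops to a single bond and C7-C2 drops to a single bond. C4-C1 is drawn triple on the left and double on the right.

C6 and C2 are the two methylene ends, standing on C5 and C7 of the four-membered ring. C4 carries the ester group and C1 the trifluoromethyl group. On the right, C4, C1, C2, C7, C5 and C6 make a new ring of six atoms, fused to the four-membered ring through C5-C7.

As drawn, from left to right, this step is a Diels-Alder reaction with an alkyne as the dienophile. Turning an acyl group about its bond to the alkyne carbon can give more than one saddle point, and only one of them is given here, so its barrier is not shown to be the lowest; in a check of twelve reactions of ester and ketone alkynes (b3lyp-d3bj with def2-svp, three starts each, one group turned) two or three were found, the next about as high as the lowest on ten.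

At the saddle point the reacting atoms form a ring of six atoms. That saddle point and the minima on both sides were optimised at B3LYP-D3(BJ)/def2-SVP, and every other level met below is a single point on those geometries. What is open can be put as questions. How high is the barrier at each level? What does the whole step release at each level? How far does each barrier stand from that of the geometry's own level?

Start with the barrier. Unless something else is named, barriers are counted from the separated molecules and given in electronic energy, in the gas phase, at B3LYP-D3(BJ)/def2-SVP. For this step, the calculation finds a 5.6 kcal/mol barrier in electronic energy above the separated molecules at B3LYP-D3(BJ)/def2-SVP in the gas phase.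

Now take the two levels that share the basis set of the geometry. The first of them gives a 4.4 kcal/mol barrier in electronic energy above the separated molecules at PBE0-D3(BJ)/def2-SVP//B3LYP-D3(BJ)/def2-SVP in the gas phase. The second gives a 10.2 kcal/mol barrier in electronic energy above the separated molecules at ωB97X-D/def2-SVP//B3LYP-D3(BJ)/def2-SVP in the gas phase.

The other basis set belongs to the two remaining levels. One of these gives an 11.5 kcal/mol barrier in electronic energy above the separated molecules at M06-2X/def2-TZVP//B3LYP-D3(BJ)/def2-SVP in the gas phase. The other gives a 12.1 kcal/mol barrier in electronic energy above the separated molecules at ωB97M-V/def2-TZVP//B3LYP-D3(BJ)/def2-SVP in the gas phase.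

What of the whole step, from the two reactants to the product? Going from `C=C1CCC1=C` and `CCOC(=O)C#CC(F)(F)F` to `CCOC(=O)C1=C(C(F)(F)F)CC2=C(CC2)C1`, the calculation arrives at a reaction energy that comes to -71.5 kcal/mol in electronic energy between the separate, relaxed molecules of the two sides at B3LYP-D3(BJ)/def2-SVP in the gas phase. The single points on those minima begin with a reaction energy that comes to -82.2 kcal/mol in electronic energy between the separate, relaxed molecules of the two sides at PBE0-D3(BJ)/def2-SVP//B3LYP-D3(BJ)/def2-SVP in the gas phase. Then comes a reaction energy that comes to -77.9 kcal/mol in electronic energy between the separate, relaxed molecules of the two sides at ωB97X-D/def2-SVP//B3LYP-D3(BJ)/def2-SVP in the gas phase. Next stands a reaction energy that comes to -69.1 kcal/mol in electronic energy between the separate, relaxed molecules of the two sides at M06-2X/def2-TZVP//B3LYP-D3(BJ)/def2-SVP in the gas phase. The series closes with a reaction energy that comes to -70.7 kcal/mol in electronic energy between the separate, relaxed molecules of the two sides at ωB97M-V/def2-TZVP//B3LYP-D3(BJ)/def2-SVP in the gas phase.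

How far, then, does each barrier stand from the one at the geometry's own level? Taking the levels in the same order, from B3LYP-D3(BJ)/def2-SVP to PBE0-D3(BJ)/def2-SVP//B3LYP-D3(BJ)/def2-SVP the barrier, counted from the separated molecules, falls by 1.2 kcal/mol; both barriers are in electronic energy in the gas phase. Next, from B3LYP-D3(BJ)/def2-SVP to ωB97X-D/def2-SVP//B3LYP-D3(BJ)/def2-SVP the barrier, counted from the separated molecules, rises by 4.6 kcal/mol; both barriers are in electronic energy in the gas phase. Then, from B3LYP-D3(BJ)/def2-SVP to M06-2X/def2-TZVP//B3LYP-D3(BJ)/def2-SVP the barrier, counted from the separated molecules, rises by 5.9 kcal/mol; both barriers are in electronic energy in the gas phase. And finally, from B3LYP-D3(BJ)/def2-SVP to ωB97M-V/def2-TZVP//B3LYP-D3(BJ)/def2-SVP the barrier, counted from the separated molecules, rises by 6.5 kcal/mol; both barriers are in electronic energy in the gas phase.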